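`[RhH2+:4]<-1<-2(<-[OH:6]C)(<-[P:2](C)(CC[P:8]2(C)C)C)<-[CH:1](=[CH2:3]1)Oc1ccccc1O[C@@H](C1NCC[N:5]=1)C`

You asked where H4 goes in this step, and the drawing holds the answer. `[RhH2+:4]<-1<-2(<-[OH:6]C)(<-[P:2](C)(CC[P:8]2(C)C)C)<-[CH:1](=[CH2:3]1)Oc1ccccc1O[C@@H](C1NCC[N:5]=1)C>>[RhH+:4]<-1(<-[OH:6]C)(<-[P:2](CC[P:8]1(C)C)(C)C)[C@H:1](Oc1c(cccc1)O[C@@H](C1=[N:5]CCN1)C)[CH3:3]` The neural network potential OrbMol v2 supplied the coordinates and energies.

Walk along it from the far end. There sits a five-membered ring with two nitrogens, N5 among them, the other carrying a hydrogen. The ring carbon between them holds a carbon with a methyl group, and that carbon passes through an oxygen onto a benzene ring. On the neighbouring ring position a second oxygen leads to C1, and C1 is doubly bonded to C3, a terminal carbon. Both C1 and C3 lean side-on against Rh4, where the walk stops. In the starting complex Rh4 carries bis(dimethylphosphino)ethane and methanol. On the metal sit also H4 and a further hydrogen without a number. The oxygen of the methanol carries H6, and this atom deserves an eye later. The step is a hydride shift from a cationic rhodium dihydride to the end carbon of a bound alkene. Only a few atoms take part: C3-H4 forms while Rh4-H4 and Rh4-C3 turn into an agostic contact.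

The drawing leaves some things open. Must the alkene turn before H4 can reach C3? At the start the alkene is already lined up with the bond from Rh4 to H4. What holds the moving hydrogen at the finish? At the end H4 and C3 are held by Rh4 in an agostic contact, which the drawing omits. Does H6 let go of N5 on the way? Before the step H6···N5 is 1.9 Å, at the saddle point 1.9 Å, after the step 1.8 Å.

Now follow the shape through the three points, starting with the atoms on the metal. At the saddle point Rh4-H4 is 1.63 Å; it is 1.58 Å before the step and 1.89 Å after the step. Rh4-C3 is 2.27 Å before the step, 2.24 Å in the transition state and 2.33 Å after the step. Before the step C1-C3 is 1.37 Å, at the transition state 1.42 Å, after the step 1.50 Å. C3-H4 is 1.17 Å after the step. The saddle-point length of C3-H4 is left out, as the method fixes it less well. At the transition state Rh4-C1 is 2.13 Å, after the step 2.03 Å. The angle C1-Rh4-H4 moves from about 105° before the step to about 85° in the transition state and to 69° after the step. The two phosphorus arms complete the picture. Rh4-P2 runs from 2.35 Å before the step to 2.31 Å in the transition state and to 2.22 Å after the step. Rh4-P8 is 2.25 Å before the step, 2.31 Å at the saddle and 2.37 Å after the step.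

That leaves the energies. OrbMol v2 approximates ωB97M-V/def2-TZVPD; a small network trained at this level on like steps corrected the electronic energies. The system bears one positive charge, with no counterion. Values are gas-phase electronic energy, counted from the starting minimum. The step has an activation barrier of 6.0 kcal/mol. The barrier rests on one initial conformer. The end minus the start is -0.9 kcal/mol, too little to call one the lower. The electronic energies contain no zero-point energy, while a hydrogen moves in this step. Forms with the ligands rearranged were not computed. This is a single step of the cycle, from a complex taken as formed.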